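The forecaster pictured a three-nitrogen dipole meeting a chlorine-bearing alkyne at first sight. The step as drawn is `C/[N:7]=[N+:4](\C)[N-:3]C1CCC1.Cl[C:2]#[CH:8]>>C[N:7]1[N:4](C)[N:3](C2CCC2)[C:2](Cl)=[CH:8]1`. The step drawn here, read from left to right, is a 1,3-dipolar cycloaddition of an azimine to an alkyne. Partner A is `C/[N:7]=[N+:4](\C)[N-:3]C1CCC1`, which bears N3, N4 and N7, and partner B is `[CH:8]#[C:2]Cl`, which bears C2 and C8.

In partner A, N3 carries the cyclobutyl group and a formal negative charge, N4 carries a methyl group and a formal positive charge, and N7 carries a methyl group and a double bond to N4. In partner B, C2 bears the chlorine atom and C8 bears the hydrogen atom, with a triple bond between them. Two bonds form, N7-C8 and N3-C2, one at each end of the nitrogen chain. N7-N4 drops to a single bond. The drawn product has a five-membered ring of three nitrogen atoms and two carbon atoms, with a double bond between the two carbons.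

The forecaster argued that the alkyl groups on the nitrogens should make the dipole electron rich. It expected the dipole to react through its high-lying occupied orbital with the empty orbital of the alkyne. The forecaster reasoned that chlorine should make C2 the more electrophilic carbon and that N3 should be the most nucleophilic end of the dipole. The forecaster thought the chlorine would also push some density onto C8 through its lone pairs. The forecaster assumed that the cyclobutyl group would add some resistance without changing the ordering of the two ends. The forecaster concluded that N3-C2 should be the shorter of the two forming contacts at the transition state and that N7-C8 should be the longer. The forecaster expected a reactive dipole and an activated alkyne to meet over a barrier paid for largely by the cost of bringing two molecules together. The forecaster judged that forming two sigma bonds should release a great deal of free energy, so the transition state should come early.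

How high is the climb, then, and where do the contacts stand at its top? For the energies that come next, energies are given in free energy (harmonic, 1 M) at ωB97M-V/def2-TZVP//B3LYP-D3(BJ)/def2-SVP in the gas phase, unless something else is named, and a barrier is counted from the separated molecules. For the whole step the calculation gives a reaction energy of -46.3 kcal/mol in free energy (harmonic, 1 M) between the separate, relaxed molecules of the two sides at ωB97M-V/def2-TZVP//B3LYP-D3(BJ)/def2-SVP in the gas phase. The climb to the saddle point comes out as a 27.1 kcal/mol barrier in free energy (harmonic, 1 M) above the separated molecules at ωB97M-V/def2-TZVP//B3LYP-D3(BJ)/def2-SVP in the gas phase. The blind forecast of 19.0 kcal/mol for the barrier in free energy (harmonic, 1 M) above the separated molecules at ωB97M-V/def2-TZVP//B3LYP-D3(BJ)/def2-SVP in the gas phase lies 8.1 kcal/mol under the calculated value.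

The geometry of the saddle point comes next, beginning at the methyl-bearing end of the chain. The optimised structure has N7-C8 measuring 2.13 Å at the transition state. The forecast of 2.45 Å for N7-C8 is 0.32 Å longer than the calculated value. At the cyclobutyl end of the chain, the same structure has N3-C2 measuring 2.24 Å. The forecast of 2.15 Å for N3-C2 is 0.09 Å shorter than the calculated value and counts as a hit. The guess that N3-C2 would be the shorter of the two forming contacts, however, does not hold. Once the ring has closed, the path ends with N7-C8 measuring 1.40 Å at the product end of the path and N3-C2 measuring 1.44 Å.

The reacting atoms at the transition state form a ring of five atoms. What remains is how far charge and bond order have moved within that ring. For these quantities, charges are IAO charges and bond orders are Wiberg bond orders in the IAO basis, at B3LYP-D3(BJ)/def2-SVP. Between the partners, partner A has given up 0.13 e of charge at the transition state, and partner B has taken up 0.13 e of charge at the transition state. Inside the two partners the saddle point shows N7-N4 with a bond order of 1.30 at the transition state, C8-C2 with a bond order of 2.45 and N4-N3 with a bond order of 1.33. The new bonds appear as N7-C8 with a bond order of 0.35 and N3-C2 with a bond order of 0.29. At the transition state, N7-C8 and N3-C2 are about equally far along, with a synchronicity of 0.95 at the transition state. Along the path the bonds change in one stage. Set against the whole path, N7-C8 stands at 31% of its change in bond order at the transition state, and N3-C2 stands at 28% of its change in bond order. The two forming bonds have made 30% of their change in bond order on average. On the look of this saddle point, the blind forecast that the transition state would be early holds: this is an early transition state.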